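`Cl[C:10]1=[C:2](c2ccncc2)[O:3][C:8](=[O:1])[C:9]1=[O:4]`

C2 carries a pyridyl ring and C10 carries a chlorine atom, and a double bond joins these two carbons. O3 links C2 to C8. C8 bears the carbonyl oxygen O1, and its neighbour C9 bears the carbonyl oxygen O4, so two carbonyl groups stand side by side. C9 is bonded to C10, so the ring closes there. The reactant is a five-membered ring. The step as drawn is `Cl[C:10]1=[C:2](c2ccncc2)[O:3][C:8](=[O:1])[C:9]1=[O:4]>>[O+:1]#[C-:8].Cl[C:10]([C:2](c1ccncc1)=[O:3])=[C:9]=[O:4]`. As drawn, from left to right, this step is a loss of carbon monoxide from a furan-2,3-dione to an alpha-oxoketene.

Two bonds break, O3-C8 and C8-C9, so C8 leaves the ring with O1 as carbon monoxide. On the product side, O1-C8 is a triple bond, O3 sits on C2 as a carbonyl oxygen, C2-C10 has dropped to a single bond, and C9 with O4 forms the ketene end on C10, which keeps its chlorine atom.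

From these structures one would expect O3-C8 to lengthen first, with C8-C9 following. The forecaster reasoned that stretching O3-C8 would let a lone pair of O3 collapse toward C2 and push electron density on to C10 and C9. The forecaster argued that this motion would prepare the ketene. The forecaster thought C8-C9 would stay in place until that electron flow had begun. C8-C9 should then snap as the carbon monoxide departs. The forecaster pictured two stages on the path with ring opening at the oxygen and then loss of the carbonyl fragment. The forecaster expected the transition state near the middle of the path because the first bond would be largely broken there while the second would only be starting to go. The forecaster judged the height of the barrier from the kind of step.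

Now to the calculation. Charges are IAO charges and bond orders are Wiberg bond orders in the IAO basis. Unless something else is named, an energy here is an electronic energy at B3LYP-D3(BJ)/def2-SVP in the gas phase and a barrier is counted from the minimum at the reactant end of the path. The bonds to look at are O3-C8 and C8-C9, the two ring bonds of C8. The point at 2% of the stretch of the path in which the bonds change has an electronic energy at B3LYP-D3(BJ)/def2-SVP in the gas phase of 8.0 kcal/mol above the minimum at the reactant end of the path, with 1.48 Å for O3-C8 (bond order 0.87), 1.61 Å for C8-C9 (0.84).

Do O3-C8 and C8-C9 change together or one after the other? The blind forecast that O3-C8 would change before C8-C9 along the path holds: along the path C8-C9 lags behind O3-C8. In the calculation, O3-C8 is half changed at 24% of the stretch of the path in which the bonds change, and C8-C9 is half changed at 44% of that stretch.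

How many stages does the path run in? The blind forecast that the path would run in two stages does not hold: the path runs in one stage.

Where does the transition state lie? The transition state comes at 54% of the stretch of the path in which the bonds change. At the transition state, C8-C9 is less advanced than O3-C8. The blind forecast that the transition state would be central does not hold: at the transition state the two breaking bonds stand, on average, at 73% of their change in bond order; under 40% counts as early and over 60% as late, so it is late; the per cent of the stretch measures something else, the place on the way.

How high is the barrier? The climb comes out as a barrier of 32.2 kcal/mol in electronic energy above the minimum at the reactant end of the path at ωB97M-V/def2-TZVP//B3LYP-D3(BJ)/def2-SVP in the gas phase. Beside it stands a barrier of 34.3 kcal/mol in electronic energy above the minimum at the reactant end of the path at B3LYP-D3(BJ)/def2-SVP in the gas phase. The blind forecast of 32.0 kcal/mol for the barrier in electronic energy above the minimum at the reactant end of the path at B3LYP-D3(BJ)/def2-SVP in the gas phase lies 2.3 kcal/mol under the calculated value.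

O3-C8 and C8-C9 remain the bonds to look at further on. The point at 98% of the stretch of the path in which the bonds change has an electronic energy at B3LYP-D3(BJ)/def2-SVP in the gas phase of 30.5 kcal/mol above the minimum at the reactant end of the path, with 2.51 Å for O3-C8 (bond order 0.06), 2.70 Å for C8-C9 (0.05). The path goes on beyond the point at 98% of that stretch: the energy there is still 5.3 kcal/mol above the minimum at the product end of the path. The calculation gives a reaction energy of 25.2 kcal/mol in electronic energy between the minima at the two ends of the path at B3LYP-D3(BJ)/def2-SVP in the gas phase. B3LYP-D3(BJ)/def2-SVP puts this step's reaction energy too high: on the same geometries ωB97M-V/def2-TZVP gives +17.5 kcal/mol.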